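Start from the drawing: `Fc1ccc([CH2:1][C:7][Cl:3])cc1>>Fc1ccc(/[CH:1]=[CH:7]\[Cl:3])cc1`. On the left, C1 carries a benzene ring with a fluorine on the opposite side of that ring, plus two hydrogens, one of them H1, and C1 is also bonded to C7. C7 has just two bonds as drawn, one to C1 and one to Cl3. On the right, the former H1 sits on C7 beside Cl3, and C1 holds the ring and one hydrogen. So H1-C7 forms, H1-C1 breaks, and C1-C7 rises to a double bond. The step drawn here, read from left to right, is a 1,2-shift of hydrogen in a singlet carbene.

Note to self on the structures: the saddle point and the minima on both sides were optimised at B3LYP-D3(BJ)/def2-SVP, and every other level in these notes is a single point on those structures. Open questions: what does it cost to carry H1 from C1 over to C7, what is the reaction energy, and by how much do those two numbers differ from level to level?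

Energies are given in electronic energy at B3LYP-D3(BJ)/def2-SVP in the gas phase and a barrier is counted from the reactant at its lowest located minimum, unless something else is named. The calculation gives a 9.2 kcal/mol barrier at B3LYP-D3(BJ)/def2-SVP in the gas phase, in electronic energy, above the reactant at its lowest located minimum. The step as a whole comes with a reaction energy of -64.6 kcal/mol at B3LYP-D3(BJ)/def2-SVP in the gas phase, in electronic energy, between the reactant and the product, each at its lowest located minimum. Keep these two as the reference for every shift below.

What happens when only the basis set changes? On the same geometries the step has a 10.2 kcal/mol barrier at B3LYP-D3(BJ)/def2-TZVP//B3LYP-D3(BJ)/def2-SVP in the gas phase, in electronic energy, above the reactant at its lowest located minimum. Beside it stands a reaction energy of -62.4 kcal/mol at B3LYP-D3(BJ)/def2-TZVP//B3LYP-D3(BJ)/def2-SVP in the gas phase, in electronic energy, between the reactant and the product, each at its lowest located minimum. Going from B3LYP-D3(BJ)/def2-SVP to B3LYP-D3(BJ)/def2-TZVP//B3LYP-D3(BJ)/def2-SVP, in electronic energy in the gas phase, moves the barrier, counted from the reactant at its lowest located minimum, by 1.0 kcal/mol: the two values count as about the same.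

Back to the original basis set, now with a different functional. On those geometries the step has a 7.5 kcal/mol barrier at PBE0-D3(BJ)/def2-SVP//B3LYP-D3(BJ)/def2-SVP in the gas phase, in electronic energy, above the reactant at its lowest located minimum. The step then carries a reaction energy of -65.4 kcal/mol at PBE0-D3(BJ)/def2-SVP//B3LYP-D3(BJ)/def2-SVP in the gas phase, in electronic energy, between the reactant and the product, each at its lowest located minimum. Going from B3LYP-D3(BJ)/def2-SVP to PBE0-D3(BJ)/def2-SVP//B3LYP-D3(BJ)/def2-SVP, in electronic energy in the gas phase, lowers the barrier, counted from the reactant at its lowest located minimum, by 1.7 kcal/mol.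

Next comes a third functional, taken on two basis sets in turn. The first of the pair yields a 9.4 kcal/mol barrier at M06-2X/6-31G(d)//B3LYP-D3(BJ)/def2-SVP in the gas phase, in electronic energy, above the reactant at its lowest located minimum. Its partner number for the step is a reaction energy of -64.0 kcal/mol at M06-2X/6-31G(d)//B3LYP-D3(BJ)/def2-SVP in the gas phase, in electronic energy, between the reactant and the product, each at its lowest located minimum. Going from B3LYP-D3(BJ)/def2-SVP to M06-2X/6-31G(d)//B3LYP-D3(BJ)/def2-SVP, in electronic energy in the gas phase, moves the barrier, counted from the reactant at its lowest located minimum, by 0.2 kcal/mol: the two values count as about the same. The second of the pair yields an 8.9 kcal/mol barrier at M06-2X/6-311+G(d,p)//B3LYP-D3(BJ)/def2-SVP in the gas phase, in electronic energy, above the reactant at its lowest located minimum. For the step there is a reaction energy of -62.0 kcal/mol at M06-2X/6-311+G(d,p)//B3LYP-D3(BJ)/def2-SVP in the gas phase, in electronic energy, between the reactant and the product, each at its lowest located minimum. Going from B3LYP-D3(BJ)/def2-SVP to M06-2X/6-311+G(d,p)//B3LYP-D3(BJ)/def2-SVP, in electronic energy in the gas phase, moves the barrier, counted from the reactant at its lowest located minimum, by 0.3 kcal/mol: the two values count as about the same.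

One functional remains, and it shares its basis set with the entry just above. On the same geometries the step shows a 9.9 kcal/mol barrier at ωB97X-D/6-311+G(d,p)//B3LYP-D3(BJ)/def2-SVP in the gas phase, in electronic energy, above the reactant at its lowest located minimum. On those geometries the whole step comes with a reaction energy of -60.9 kcal/mol at ωB97X-D/6-311+G(d,p)//B3LYP-D3(BJ)/def2-SVP in the gas phase, in electronic energy, between the reactant and the product, each at its lowest located minimum. Going from B3LYP-D3(BJ)/def2-SVP to ωB97X-D/6-311+G(d,p)//B3LYP-D3(BJ)/def2-SVP, in electronic energy in the gas phase, moves the barrier, counted from the reactant at its lowest located minimum, by 0.7 kcal/mol: the two values count as about the same.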